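Bonds to make and break in `c1cncc([N+:2](=[CH2:10])[CH-:9]/[CH:6]=[CH:4]\[CH3:1])c1>>c1cncc([N:2]([CH3:10])/[CH:9]=[CH:6]\[CH:4]=[CH2:1])c1`: H1-C10 forms and H1-C1 breaks. The step drawn here, read from left to right, is a [1,6] shift of hydrogen from a methyl group, cis to the dipole on the far carbon of the vinyl group, to the methylene end of a vinyl azomethine ylide, giving an N-methyl-1-aminodiene.

Reading the drawing for myself: H1 starts on C1, the methyl carbon, and C1 is joined to C4. C4-C6 is the double bond of the reactant, and C6 is joined to C9, which carries the formal minus charge. C9 sits on N2, which carries the formal plus charge and the double bond to C10. A pyridine ring also sits on N2, and none of its bonds changes as drawn. On the product side, C1-C4 rises to a double bond, C4-C6 drops to a single bond, C6-C9 rises to a double bond and N2-C10 drops to a single bond. Both formal charges are gone, and C10 has become a methyl carbon.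

So H1 has to cross from C1 to C10, and the chain between them has to rebond. Where does H1 stand at the saddle point? What does the motion there look like? Does H1 carry any real change of charge on the way?

Geometry comes first. The optimised saddle point has lengths of 1.57 Å for H1-C10 and 1.25 Å for H1-C1 at the transition state. For reference, the calculation has an H1-C1 distance of 1.12 Å at the reactant end of the path and an H1-C10 distance of 1.10 Å at the product end of the path. The saddle point has a single imaginary frequency of 744i cm-1, and of the stretching of the two forming and breaking bonds in the imaginary mode, H1-C10 makes up 67%.

By bond order is meant the Wiberg bond order in the IAO basis, by charge the IAO charge, at B3LYP-D3(BJ)/def2-SVP. Which has come further, H1-C1 or H1-C10? The transition state shows H1-C10 with a bond order of 0.31 at the transition state and H1-C1 with a bond order of 0.63. In terms of progress, H1-C10 has made 28% of its change in bond order, and H1-C1 has made 29% of its change in bond order. At the transition state, H1-C1 and H1-C10 are about equally far along. The pair has a synchronicity of 0.97 at the transition state.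

What about the chain? Its three carbon-carbon bonds come out as C1-C4 with a bond order of 1.26 at the transition state, C6-C9 with a bond order of 1.40 and C4-C6 with a bond order of 1.50. The bond to nitrogen stands as N2-C10 with a bond order of 1.22.

Now the charge on the moving atom: the calculation has 0.13 e on H1 at the reactant end of the path and 0.14 e on H1 at the transition state.

Where does this saddle point lie between the two ends? This is an early transition state, and the path has a single stage.

How high is the climb, and where does the step end? The setting, unless another is named: electronic energy with zero-point energy, ωB97M-V/def2-TZVP//B3LYP-D3(BJ)/def2-SVP, the gas phase, with a barrier measured from the reactant at its lowest located minimum. The climb comes out as a barrier of 6.2 kcal/mol at ωB97M-V/def2-TZVP//B3LYP-D3(BJ)/def2-SVP in the gas phase, in electronic energy with zero-point energy, above the reactant at its lowest located minimum. The step closes with a reaction energy of -28.3 kcal/mol at ωB97M-V/def2-TZVP//B3LYP-D3(BJ)/def2-SVP in the gas phase, in electronic energy with zero-point energy, between the reactant and the product, each at its lowest located minimum.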